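`[CH:7]#[N+:8][S-:6].C[C:4](C)=[CH:2]c1ncco1>>C[C:4]1(C)[S:6][N:8]=[CH:7][C@@H:2]1c1ncco1`

`[CH:7]#[N+:8][S-:6].C[C:4](C)=[CH:2]c1cccnc1>>C[C:4]1(C)[S:6][N:8]=[CH:7][C@@H:2]1c1cccnc1`

Taken from left to right as drawn, each of the two reactions is a 1,3-dipolar cycloaddition of a nitrile sulfide to an alkene.

The single change between the two structures lies in the ring group on C2: an oxazole ring in the oxazol-2-yl member, a pyridine ring in the 3-pyridyl member. On the left-hand side of each reaction stand two molecules: the nitrile sulfide, with its chain of C7, N8 and S6, and an alkene whose double bond joins C2 to C4. C4 carries two methyl groups; C2 carries one hydrogen and the ring group. On the right-hand side stands one molecule, built on a five-membered ring of C4, S6, N8, C7 and C2. Two bonds form: C7-C2 and S6-C4. No bond between the labelled atoms breaks. C7-N8, a triple bond on the left, drops to a double bond on the right, and C2-C4 drops to a single bond. The formal charges on N8 and S6 are gone on the right-hand side. On each side the ring group is bonded directly to C2, an atom whose bonds change. In the oxazol-2-yl member the attachment point is the ring carbon between oxygen and nitrogen; in the 3-pyridyl member it is a ring carbon separated from the nitrogen by one carbon.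

A difference of 1.0 kcal/mol or less is too close to call; above that, the lower reaction energy is the more negative or less positive one; the four reaction energies are electronic energies, computed for the gas phase; the structures of reactants and products were optimised once, at B3LYP-D3(BJ)/def2-SVP, and both levels use them; either member's reaction energy is a difference between the separate, relaxed molecules of the two sides: right-hand side less left-hand side. For the reaction energy at B3LYP/def2-SVP the calculation returns -30.7 kcal/mol for the oxazol-2-yl member and -33.8 kcal/mol for the 3-pyridyl member; the two differ by 3.1 kcal/mol, with the 3-pyridyl member the lower. At B3LYP-D3(BJ)/def2-SVP the reaction energy of the oxazol-2-yl member is -39.9 kcal/mol and that of the 3-pyridyl member -44.2 kcal/mol: the 3-pyridyl member is lower in reaction energy by 4.3 kcal/mol. Run the 3-pyridyl member's reaction forwards and the oxazol-2-yl member's backwards, on paper: the energy of that exchange is the 3-pyridyl member's reaction energy less the oxazol-2-yl member's. On going from B3LYP/def2-SVP to B3LYP-D3(BJ)/def2-SVP the reaction energy of the oxazol-2-yl member shifts by -9.2 kcal/mol, the one of the 3-pyridyl member by -10.4 kcal/mol; the difference was -3.1 kcal/mol and becomes -4.3 kcal/mol: a change of 1.2 kcal/mol. The count for this class covers 1,143 pairs built from 638 reactions: one reaction energy shifts by 10.1 kcal/mol and a pair's difference by 0.8 kcal/mol (median sizes); in eight pairs out of ten the difference changes by 1.9 kcal/mol at most; of 887 pairs with a lower member at B3LYP/def2-SVP, that member is still the lower at B3LYP-D3(BJ)/def2-SVP in 799, the other one in 6, and the call is too close in 82; this pair is one of the pairs counted for the class. For a pair of the class that was not counted, take the difference as it stands at B3LYP/def2-SVP and use that value at B3LYP-D3(BJ)/def2-SVP: eight pairs out of ten stay within 1.9 kcal/mol; the ranking is kept in 799 of 887 ranked pairs; for a single reaction energy the median shift is 10.1 kcal/mol: at least twice a difference's 0.8 kcal/mol; the counts compare one setting with the other and give no verdict on either level. For this pair the rule is off by 1.2 kcal/mol, a miss within the 1.9 kcal/mol that covers eight pairs in ten; and the 3-pyridyl member keeps the lower reaction energy from B3LYP/def2-SVP to B3LYP-D3(BJ)/def2-SVP.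

How often such an estimate holds was counted on some computed cases of the class; for further cases it may hold less often.

B3LYP-D3(BJ)/def2-SVP puts the reaction energies too high: on the same geometries ωB97M-V/def2-TZVP gives -49.1 kcal/mol for the oxazol-2-yl member and -51.8 kcal/mol for the 3-pyridyl member.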